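`C=[C:2](N)[NH2:7].C=[CH:3]N`

Which bonds have to be made and broken here? Those between C2 and C3, N7 and H3, C3 and H3, and C2 and N7, all but the hydrogen labelled in this reaction: `C=[C:2](N)[NH2:7].C=[CH:3]N>>C=[C:3](N)[C:2](=C)N.[NH3:7]`. What changes in this step is this: a carbon-carbon bond forms, a hydrogen-nitrogen bond forms, a carbon-hydrogen bond breaks and a carbon-nitrogen bond breaks; the class of this step holds steps that start from two molecules, taken from a public data set and computed anew, that share one pattern of such changes with it. In the steps of one class the same bonds change and the same ones share an atom; the members have at most 10 non-hydrogen atoms.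

What are you looking at? The molecule `C=[C:2](N)[NH2:7]` is ethene with two amino groups on one carbon: that carbon is C2, and the amino nitrogen labelled N7 is one of the two. The molecule `C=[CH:3]N` is ethene with a single amino group, on C3, and C3 also carries H3. Each of C2 and C3 has a double bond to a methylene end. What happens at C2? C2-N7 breaks and C2-C3 forms, so C2 trades an amino group for a carbon. And at C3? C3-H3 breaks, and the same new bond takes the place of that hydrogen. Where does H3 go? N7-H3 forms, and the departing amino group leaves as ammonia, `[NH3:7]`. At the saddle point C2, C3, H3 and N7 form a ring of four atoms. What you have left is `C=[C:3](N)[C:2](=C)N`: a chain of four carbons whose new bond, C2-C3, joins two carbons that now each bear one amino group and a methylene end.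

Counted from the separated molecules: electronic energies, gas phase, geometries from B3LYP-D3(BJ)/def2-SVP throughout. The barrier of this step: 72.0 kcal/mol at B3LYP-D3(BJ)/def2-SVP; 76.3 kcal/mol at ωB97M-V/def2-TZVP; the move, +4.3 kcal/mol. The class's own record, 130 steps computed alike: a median move of +4.6 kcal/mol, eight of ten from +3.1 kcal/mol to +6.4 kcal/mol: this step lies inside that span. For a next step of this class computed alike, add the class's median to its barrier at B3LYP-D3(BJ)/def2-SVP and allow 1.8 kcal/mol either way for the barrier at ωB97M-V/def2-TZVP: of the steps counted, eight of ten or more bear that out. With nothing added this step's barriers at B3LYP-D3(BJ)/def2-SVP and at ωB97M-V/def2-TZVP lie 4.3 kcal/mol apart; the class's median added gives a sum of 76.6 kcal/mol, 0.3 kcal/mol away: within the allowance. The 130 steps counted include this step.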